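Bonds to make and break in `C[C@@:7]1([CH:4]=O)[CH:9]=[CH:1][CH:2]=[C:8]1c1ncco1>>C[C:7]1=[CH:9][CH:1]=[CH:2][C@:8]1(c1ncco1)[CH:4]=O`: C4-C8 forms and C4-C7 breaks. Note to self: C4 is the aldehyde carbon. In the reactant it is bonded to C7, which also carries the methyl group. In the product it is bonded to C8, which carries the oxazole ring. C7 and C8 are neighbours in the five-membered ring. The double bonds of that ring change places as well: C7-C9 rises to a double bond, C2-C1 rises to a double bond, C8-C2 drops to a single bond and C1-C9 drops to a single bond.

The step drawn here, read from left to right, is a [1,5]-sigmatropic shift of an acyl group around a cyclopentadiene ring.

The saddle point and the minima on both sides were optimised at B3LYP-D3(BJ)/def2-SVP. Every other level here is a single point on those geometries. Open questions for this step: how high is the barrier at the geometry's own level? What do the two single points give? How far does each differ from the geometry's own level? And where does the product lie against the reactant?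

Convention for these notes: energies are given in electronic energy at B3LYP-D3(BJ)/def2-SVP in the gas phase and a barrier is counted from the reactant at its lowest located minimum, unless something else is named. The geometry's own level gives a 17.3 kcal/mol barrier above the reactant at its lowest located minimum, in electronic energy at B3LYP-D3(BJ)/def2-SVP in the gas phase. The first single point comes out as a 17.3 kcal/mol barrier above the reactant at its lowest located minimum, in electronic energy at B3LYP/def2-SVP//B3LYP-D3(BJ)/def2-SVP in the gas phase. The second single point comes out as a 16.1 kcal/mol barrier above the reactant at its lowest located minimum, in electronic energy at M06-2X/6-311+G(d,p)//B3LYP-D3(BJ)/def2-SVP in the gas phase.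

Now the product end of the path, in the same order of levels. The geometry's own level gives a 6.3 kcal/mol reaction energy between the reactant and the product, each at its lowest located minimum, in electronic energy at B3LYP-D3(BJ)/def2-SVP in the gas phase. The first single point comes out as a 6.5 kcal/mol reaction energy between the reactant and the product, each at its lowest located minimum, in electronic energy at B3LYP/def2-SVP//B3LYP-D3(BJ)/def2-SVP in the gas phase. The second single point comes out as a 5.0 kcal/mol reaction energy between the reactant and the product, each at its lowest located minimum, in electronic energy at M06-2X/6-311+G(d,p)//B3LYP-D3(BJ)/def2-SVP in the gas phase.

Back to the barrier, for the shifts against the geometry's own level. At B3LYP-D3(BJ)/def2-SVP, in electronic energy, the D3(BJ) dispersion term moves the barrier, counted from the reactant at its lowest located minimum, by 0.0 kcal/mol: the two values count as about the same. Then the second single point: from B3LYP-D3(BJ)/def2-SVP to M06-2X/6-311+G(d,p)//B3LYP-D3(BJ)/def2-SVP the barrier, counted from the reactant at its lowest located minimum, falls by 1.2 kcal/mol; both barriers are in electronic energy in the gas phase.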